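`C[C@@H:8](c1ncco1)[C:5](=O)[CH:3]=[N+:2]=[N-:1]`

Which of C8-C3, C8-C5 and C3-N2 has to be made and which has to be broken in `C[C@@H:8](c1ncco1)[C:5](=O)[CH:3]=[N+:2]=[N-:1]>>C[C@@H:8](c1ncco1)[CH:3]=[C:5]=O.[N:2]#[N:1]`?

The step drawn here, read from left to right, is a Wolff rearrangement.

Start with the three bonds you name. C8-C3 forms: this new bond is absent from the left side of the drawing. C8-C5 breaks, and C3-N2 breaks as well. Now take the molecules, one side at a time. The single molecule on the left, `C[C@H:8]([C:5](=O)[CH:3]=[N+:2]=[N-:1])c1ncco1`, is a diazo ketone. Its carbonyl carbon C5 is bound to C8 and C3. C3 carries one hydrogen and the diazo group, in which N2 bears the formal positive charge and the terminal N1 the formal negative charge. C8 is a stereocentre carrying a hydrogen, a methyl group and an oxazole ring, attached through the ring carbon that lies between the ring nitrogen and the ring oxygen. The right side has two molecules. One is the ketene `C[C@H:8]([CH:3]=[C:5]=O)c1ncco1`, in which C3 is bound to C8 and its hydrogen, and C5-C3 rises to a double bond. C5 now has only C3 and its oxygen as neighbours. The other is neutral dinitrogen, `[N:2]#[N:1]`, where N2-N1, drawn double on the left, is a triple bond.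

The comparison is of electronic energies in the gas phase; each reaction energy is taken between the separate, relaxed molecules of the two sides; only the level of the energy changes: the geometries are those of B3LYP-D3(BJ)/def2-SVP. From B3LYP/def2-SVP to B3LYP-D3(BJ)/def2-SVP this step's reaction energy goes from -23.0 kcal/mol to -19.7 kcal/mol; the shift is +3.3 kcal/mol. Over 110 counted steps of this class, the median shift is +3.0 kcal/mol and eight of ten fall between +2.1 kcal/mol and +3.8 kcal/mol; this step, one of those counted, lies inside that span. For a further step of this class, the estimate of the reaction energy at B3LYP-D3(BJ)/def2-SVP is the value at B3LYP/def2-SVP plus 3.0 kcal/mol, usually to within 0.9 kcal/mol, as far as that span reaches from the median; it is the shift's spread that the margin measures: how near either level comes to the true value is another matter. This step by the rule: -23.0 kcal/mol plus 3.0 kcal/mol comes to -20.0 kcal/mol, where B3LYP-D3(BJ)/def2-SVP gives -19.7 kcal/mol, 0.3 kcal/mol away, inside the margin.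

How often such an estimate holds was counted on some computed cases of the class; for further cases it may hold less often.

On the same geometries the more reliable ωB97M-V/def2-TZVP gives this step a reaction energy of -31.9 kcal/mol.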